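The step is drawn as `[C@@]12([N:8](C)CCC1)[C@H](CCCC2)NC(=O)c1ccc(F)cc1.C=C[CH2:5][Br:3]>>C=C[CH2:5][N@@+:8]1(C)CCC[C@@]12CCCC[C@@H]2NC(=O)c1ccc(F)cc1.[Br-:3]`. The substrate is a spiro system in which a five-membered ring and a six-membered ring share one carbon. N8 is a ring nitrogen bonded to a methyl group, to a methylene carbon and to that shared carbon. The six-membered ring carries an amide nitrogen on the carbon next to the shared one, and the amide carbonyl bears a fluorophenyl ring. In the allyl bromide, C5 carries Br3 and a vinyl group. Between the two sides, N8-C5 forms and C5-Br3 breaks. In the product N8 bears a positive formal charge, and Br3 stands alone as bromide. The drawing shows a displacement of halide from an alkyl halide by a tertiary amine.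

How high is the barrier of this step, and how many numbers can one saddle point carry? For the figures that answer this, the zero is the isolated molecules, in gas-phase electronic energy, except where stated. Both geometries and energies are those of OrbMol v2 (a neural network potential). On this convention this step has a barrier that comes to 20.0 kcal/mol above the separate molecules, in electronic energy. The path began from one initial conformer.

What does the kind of energy do to that figure? The treatment of low modes after Grimme gives each vibration an entropy between that of a harmonic oscillator and that of a free rotor, closer to the rotor the softer the vibration, and it leaves zero-point energy and enthalpy harmonic. With this treatment the same saddle point carries a barrier that comes to 35.0 kcal/mol above the separated molecules, in free energy (298 K and 1 atm, low modes after Grimme). Free energy in place of electronic energy lifts the barrier measured from the separate molecules by 15.0 kcal/mol.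

And what of the zero of the count? The two partners offer a second one. From the two partners' complex the electronic barrier is 6.4 kcal/mol higher than from the separated molecules. The saddle point then carries a barrier that comes to 26.4 kcal/mol above the complex of the two partners, in electronic energy. The free-energy figure on that zero is a barrier that comes to 28.7 kcal/mol above the complex of both partners, in free energy. The potential approximates ωB97M-V in def2-TZVPD.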